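Which bonds have to be made and broken, label by label, in `C[C:5](C)=[S+:3][O-:7].COC[C:2](C(=O)OC)=[CH2:8]>>COC[C@@:2]1(C(=O)OC)[O:7][S:3][C:5](C)(C)[CH2:8]1`? The step drawn here, read from left to right, is a 1,3-dipolar cycloaddition of a sulfine (a thiocarbonyl oxide) to an alkene. You need two new bonds, C5-C8 and O7-C2. What is gone on the product side? The two double bonds of the left side: C5-S3 drops to a single bond, and C8-C2 drops to a single bond. Now take the molecules one at a time. What is the first one on the left? It is the sulfine, where C5 carries two methyl groups and its double bond to S3, S3 carries the formal positive charge, and O7, bonded to S3, carries the formal negative charge. And its partner? It is an alkene with a methylene end, C8, whose other carbon, C2, bears a methoxymethyl group and a methoxycarbonyl group. What do you have on the right? You have one molecule with no formal charges, built on a five-membered ring that runs O7, S3, C5, C8, C2. Look at the two carbons that carry the substituents. C5 holds S3, C8 and the two methyl groups. C2 holds O7, C8, the methoxymethyl group and the methoxycarbonyl group, four different neighbours, and the product is drawn as one stereoisomer at that centre.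

The geometries come from B3LYP-D3(BJ)/def2-SVP and stay the same at both levels; all energies are electronic energies in the gas phase; a reaction energy is the difference between the separate, relaxed molecules of the two sides. This step's reaction energy reads -37.5 kcal/mol at B3LYP-D3(BJ)/def2-SVP and -30.9 kcal/mol at ωB97M-V/def2-TZVP; the shift is +6.6 kcal/mol. Within the class, over 512 counted steps, the same change of level shifts the reaction energy by +8.1 kcal/mol in the median, by +6.5 kcal/mol to +9.6 kcal/mol in eight of ten; this step is among those counted and lies inside that span. Given a further step of the class, add 8.1 kcal/mol to the value at B3LYP-D3(BJ)/def2-SVP, and the result estimates its reaction energy at ωB97M-V/def2-TZVP, with a margin of 1.6 kcal/mol (how far the span above reaches from its median); what the margin covers is the shift's spread among the counted steps, not the error of either level. This step by the rule: -37.5 kcal/mol plus 8.1 kcal/mol comes to -29.4 kcal/mol, where ωB97M-V/def2-TZVP gives -30.9 kcal/mol, a gap of 1.5 kcal/mol, inside the margin.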